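Every bond and every ring persists through this step, and the start and the end carry one and the same drawing: `C1[C@@H]([C@H:2]1[C:1]([NH:7][c:3]1[c:5](C(=O)O)[nH]c2c1cc(cc2)F)=[O:6])c1ccccc1`. The neural network potential OrbMol v2 provided both energies and geometries. The carbonyl carbon C1 holds O6, N7 and C2, and C2 belongs to a cyclopropane ring that bears a phenyl group on a neighbouring ring carbon. The motion is a turn around the carbon-nitrogen bond of an N-aryl amide. On the far side of that bond, N7 holds H7 and C3. C3 is a ring carbon of an indole, and its neighbour C5 carries the carboxylic acid and stands beside the indole nitrogen. The fluorine sits on the benzene ring of the indole. The amide group thus links two ring systems, the cyclopropane on the carbon side and the indole on the nitrogen side.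

The drawing leaves several matters open. Which groups pass O6 during the turn, and on which faces? How far does C1-N7 stretch on the way? Does N7 keep its three bonds in one plane, or does it fold? Does the indole stay fixed about C3-N7? What does the passage cost, and do the two ends lie level?

Before the turn H7 stands on the side of O6, and after the turn C3 does. Two torsion angles track the turn, both counted from O6, one through H7 and one through C3. The torsion angle O6-C1-N7-H7 reads 57° in the transition state, against about 10° before the turn and about 165° after the turn. Before the turn the torsion O6-C1-N7-C3 is about 180°, at the saddle point -66°, after the turn about 5°. At the saddle point both groups on N7 lean toward O6, one on each face of the carbonyl plane. Three bond lengths around C1 come next, starting with the axis of the turn itself. C1-N7 stands at 1.46 Å at the transition state, against 1.38 Å before the turn and 1.37 Å after the turn. C1-O6 comes to 1.20 Å at the transition state, against 1.22 Å before the turn and 1.21 Å after the turn. C1-C2 is 1.49 Å before the turn, 1.48 Å at the transition state and 1.49 Å after the turn. Two further readings describe the nitrogen end of the amide, one at N7 and one along its bond to the indole. The total of the bond angles around N7 reads about 335° in the transition structure, against 359° before the turn and 357° after the turn. C3-N7 turns as well on the way. Before the turn the departure from flat about C3-N7 is about 55°, at the saddle point about 50°, after the turn about 40°. The potential stands in for ωB97M-V with def2-TZVPD. The energies come last, taken at the same three points. Barriers start from the first minimum, in gas-phase electronic energy. The path passes over a saddle point 14.0 kcal/mol above the start. The path was followed from a single initial conformer. The end lies at 0.9 kcal/mol against the start, which counts as level. Only one of the two paths over the top was computed.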